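`Br[c:8]1o[cH:5][cH:6][cH:4]1.C[C:7](C=O)=[CH2:2]`

At the saddle point the reacting atoms C8, C4, C6, C5, C7 and C2 form a ring of six, and every bond that changes lies in it. The two molecules are the bromofuran `Br[c:8]1o[cH:5][cH:6][cH:4]1` and the aldehyde `C[C:7](C=O)=[CH2:2]`. C8 carries the bromine and, like C5, is bonded to the ring oxygen; C7 carries both the methyl group and the aldehyde group, while C2 is a methylene end. Two bonds form: C8-C2 is a new bond and C5-C7 is a new bond. Inside the furan, C8-C4 drops to a single bond and C6-C5 drops to a single bond, whereas C4-C6 rises to a double bond. In the aldehyde partner, C2-C7 drops to a single bond. The outcome is the oxygen-bridged bicycle `C[C@@]1(C=O)C[C@@]2(Br)C=C[C@@H]1O2`, reached through an exo transition state with the aldehyde partner s-cis.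

The saddle point and the minima on both sides were optimised at B3LYP-D3(BJ)/def2-SVP in the gas phase; each of the other levels enters as a single point on those geometries. What remains open is quantitative. How high is the barrier of this step, and by how much does the number differ when another level is applied to the same structures? As a convention for what comes next, energies are given in electronic energy at B3LYP-D3(BJ)/def2-SVP in the gas phase, unless something else is named, and a barrier is counted from the separated molecules.

The shifts come before the barriers themselves, with the levels taken by name. Set against B3LYP-D3(BJ)/def2-SVP, B3LYP/6-31G(d)//B3LYP-D3(BJ)/def2-SVP raises the barrier, counted from the separated molecules, by 8.8 kcal/mol, both in electronic energy in the gas phase. For the next level in the series, set against B3LYP-D3(BJ)/def2-SVP, M06-2X/6-31G(d)//B3LYP-D3(BJ)/def2-SVP raises the barrier, counted from the separated molecules, by 1.2 kcal/mol, both in electronic energy in the gas phase. Set against B3LYP-D3(BJ)/def2-SVP, M06-2X/def2-TZVP//B3LYP-D3(BJ)/def2-SVP raises the barrier, counted from the separated molecules, by 5.1 kcal/mol, both in electronic energy in the gas phase. Set against B3LYP-D3(BJ)/def2-SVP, PBE0-D3(BJ)/def2-TZVP//B3LYP-D3(BJ)/def2-SVP moves the barrier, counted from the separated molecules, by 0.2 kcal/mol, which counts as about the same, both in electronic energy in the gas phase. As for the remaining level, set against B3LYP-D3(BJ)/def2-SVP, ωB97X-D/def2-SVP//B3LYP-D3(BJ)/def2-SVP raises the barrier, counted from the separated molecules, by 3.3 kcal/mol, both in electronic energy in the gas phase.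

Now the barriers. The optimisation level yields a barrier in electronic energy above the separated molecules at B3LYP-D3(BJ)/def2-SVP in the gas phase that comes to 17.3 kcal/mol. The single points then supply, in turn, a barrier in electronic energy above the separated molecules at B3LYP/6-31G(d)//B3LYP-D3(BJ)/def2-SVP in the gas phase that comes to 26.1 kcal/mol. There is next a barrier in electronic energy above the separated molecules at M06-2X/6-31G(d)//B3LYP-D3(BJ)/def2-SVP in the gas phase that comes to 18.5 kcal/mol. With the same series continued, the step has a barrier in electronic energy above the separated molecules at M06-2X/def2-TZVP//B3LYP-D3(BJ)/def2-SVP in the gas phase that comes to 22.4 kcal/mol. The calculation also returns a barrier in electronic energy above the separated molecules at PBE0-D3(BJ)/def2-TZVP//B3LYP-D3(BJ)/def2-SVP in the gas phase that comes to 17.2 kcal/mol. The list closes with a barrier in electronic energy above the separated molecules at ωB97X-D/def2-SVP//B3LYP-D3(BJ)/def2-SVP in the gas phase that comes to 20.6 kcal/mol.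

What does each level say of the energy balance between the two sides? At the level of the geometries the step shows a reaction energy in electronic energy between the separate, relaxed molecules of the two sides at B3LYP-D3(BJ)/def2-SVP in the gas phase that comes to -8.6 kcal/mol. The corresponding single point has a reaction energy in electronic energy between the separate, relaxed molecules of the two sides at B3LYP/6-31G(d)//B3LYP-D3(BJ)/def2-SVP in the gas phase that comes to -1.4 kcal/mol. Then comes a reaction energy in electronic energy between the separate, relaxed molecules of the two sides at M06-2X/6-31G(d)//B3LYP-D3(BJ)/def2-SVP in the gas phase that comes to -15.7 kcal/mol. It is accompanied by a reaction energy in electronic energy between the separate, relaxed molecules of the two sides at M06-2X/def2-TZVP//B3LYP-D3(BJ)/def2-SVP in the gas phase that comes to -9.6 kcal/mol. One further entry is a reaction energy in electronic energy between the separate, relaxed molecules of the two sides at PBE0-D3(BJ)/def2-TZVP//B3LYP-D3(BJ)/def2-SVP in the gas phase that comes to -13.7 kcal/mol. The final entry is a reaction energy in electronic energy between the separate, relaxed molecules of the two sides at ωB97X-D/def2-SVP//B3LYP-D3(BJ)/def2-SVP in the gas phase that comes to -14.4 kcal/mol.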